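I read the structures before anything else. The step is `CC(C)[C:6]#[N+:2][C-:9](C)[CH:3]=[CH2:4]>>CC(C)[C:6]1=[N:2][C:9](C)=[CH:3][CH2:4]1`. C6 carries an isopropyl group and a triple bond to N2. N2 carries the formal positive charge. C9 carries the formal negative charge, a methyl group and a vinyl group made of C3 and C4. C4 is the methylene end of that vinyl group. C6-C4 forms and closes the ring. C9-C3 rises to a double bond. C3-C4 drops to a single bond, and C6-N2 drops to a double bond. The product holds a ring of five atoms.

The step drawn here, read from left to right, is a 1,5-electrocyclisation of a C-vinyl nitrile ylide.

How high is the barrier to this closure? Which number do I call the barrier? How far does that number move with the kind of energy, with the level and with the medium?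

I fix my reference before I quote anything. Unless something else is named, barriers are counted from the reactant at its lowest located minimum and given in electronic energy, in the gas phase, at ωB97M-V/def2-TZVP//B3LYP-D3(BJ)/def2-SVP. My starting point is a barrier that comes to 9.4 kcal/mol above the reactant at its lowest located minimum, in electronic energy at ωB97M-V/def2-TZVP//B3LYP-D3(BJ)/def2-SVP in the gas phase.

Now I change the kind of energy, one term at a time. Zero-point energy is the vibrational energy a molecule retains even in its ground vibrational state. With that term I reach a barrier that comes to 8.7 kcal/mol above the reactant at its lowest located minimum, in electronic energy with zero-point energy at ωB97M-V/def2-TZVP//B3LYP-D3(BJ)/def2-SVP in the gas phase. At the level of the geometries, at B3LYP-D3(BJ)/def2-SVP in the gas phase, electronic energy with zero-point energy in place of electronic energy moves the barrier, counted from the reactant at its lowest located minimum, by 0.7 kcal/mol: the two values count as about the same. I take enthalpy next and note a barrier that comes to 8.1 kcal/mol above the reactant at its lowest located minimum, in enthalpy at ωB97M-V/def2-TZVP//B3LYP-D3(BJ)/def2-SVP in the gas phase. The same change, taken at the level of the geometries, is plain too: at B3LYP-D3(BJ)/def2-SVP in the gas phase, enthalpy in place of electronic energy lowers the barrier, counted from the reactant at its lowest located minimum, by 1.3 kcal/mol. Free energy comes next, and I write down a barrier that comes to 10.4 kcal/mol above the reactant at its lowest located minimum, in free energy (harmonic, 1 atm) at ωB97M-V/def2-TZVP//B3LYP-D3(BJ)/def2-SVP in the gas phase. The treatment of low modes brings me to a barrier that comes to 9.8 kcal/mol above the reactant at its lowest located minimum, in free energy (low modes after Grimme, 1 atm) at ωB97M-V/def2-TZVP//B3LYP-D3(BJ)/def2-SVP in the gas phase. I change the standard state and get a barrier that comes to 10.4 kcal/mol above the reactant at its lowest located minimum, in free energy (harmonic, 1 M) at ωB97M-V/def2-TZVP//B3LYP-D3(BJ)/def2-SVP in the gas phase. With the low modes treated after Grimme as well, I get a barrier that comes to 9.8 kcal/mol above the reactant at its lowest located minimum, in free energy (low modes after Grimme, 1 M) at ωB97M-V/def2-TZVP//B3LYP-D3(BJ)/def2-SVP in the gas phase.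

Now I hold the geometries fixed and vary the level. The barrier in electronic energy above the reactant at its lowest located minimum in the gas phase, always with the saddle point and the minima on both sides as optimised at B3LYP-D3(BJ)/def2-SVP, comes to 12.2 kcal/mol at B3LYP-D3(BJ)/def2-SVP, 12.0 kcal/mol at M06-2X/6-311+G(d,p), 12.6 kcal/mol at M06-2X/def2-TZVP, 11.2 kcal/mol at ωB97X-D/def2-SVP and 9.4 kcal/mol at ωB97M-V/def2-TZVP. I set three of these against the level of the geometries, one at a time. I begin here: in electronic energy in the gas phase, the change from B3LYP-D3(BJ)/def2-SVP to M06-2X/6-311+G(d,p)//B3LYP-D3(BJ)/def2-SVP moves the barrier, counted from the reactant at its lowest located minimum, by 0.2 kcal/mol: the two values count as about the same. I go on to the second: in electronic energy in the gas phase, the change from B3LYP-D3(BJ)/def2-SVP to M06-2X/def2-TZVP//B3LYP-D3(BJ)/def2-SVP moves the barrier, counted from the reactant at its lowest located minimum, by 0.4 kcal/mol: the two values count as about the same. I finish with the third: in electronic energy in the gas phase, the change from B3LYP-D3(BJ)/def2-SVP to ωB97X-D/def2-SVP//B3LYP-D3(BJ)/def2-SVP moves the barrier, counted from the reactant at its lowest located minimum, by 1.0 kcal/mol: the two values count as about the same.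

The medium is my remaining question, and I try two solvents, each in two continuum models. For the first solvent, the barrier, counted from the reactant at its lowest located minimum, moves by 0.6 kcal/mol on the way from the gas phase into a conductor-like polarizable continuum model of acetonitrile, at B3LYP-D3(BJ)/def2-SVP, in electronic energy: the two values count as about the same. With its second model, the barrier, counted from the reactant at its lowest located minimum, moves by 0.5 kcal/mol on the way from the gas phase into the SMD (solvation model based on density) continuum model of acetonitrile, at B3LYP-D3(BJ)/def2-SVP, in electronic energy: the two values count as about the same. For the second solvent, the barrier, counted from the reactant at its lowest located minimum, moves by 0.3 kcal/mol on the way from the gas phase into a conductor-like polarizable continuum model of toluene, at B3LYP-D3(BJ)/def2-SVP, in electronic energy: the two values count as about the same. With its second model, the barrier, counted from the reactant at its lowest located minimum, moves by 0.3 kcal/mol on the way from the gas phase into the SMD (solvation model based on density) continuum model of toluene, at B3LYP-D3(BJ)/def2-SVP, in electronic energy: the two values count as about the same.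

Where does the step lead? It ends at the ring `CC1=CCC(C(C)C)=N1`.

The step has a reaction energy that comes to -43.0 kcal/mol between the minima at the two ends of the path, in electronic energy at B3LYP-D3(BJ)/def2-SVP in the gas phase.

It also has a reaction energy that comes to -52.2 kcal/mol between the minima at the two ends of the path, in electronic energy at ωB97M-V/def2-TZVP//B3LYP-D3(BJ)/def2-SVP in the gas phase.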